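`C[CH:1]=[N+:5]=[N-:6].c1ccc(C[C:4]#[CH:3])nc1`

As drawn, a methyl group and one hydrogen sit on C1 of diazoethane, `C[CH:1]=[N+:5]=[N-:6]`, and C1 is double-bonded to N5, which carries a formal positive charge, while the terminal N6 carries a formal negative charge. The partner, `c1ccc(C[C:4]#[CH:3])nc1`, is a terminal alkyne: C3 bears one hydrogen, and C4 bears a methylene group that links it to a pyridine ring at the carbon next to the ring nitrogen. Two bonds form in this step. C1-C3 forms between the carbon of diazoethane and the hydrogen-bearing end of the alkyne, and N6-C4 forms between the terminal nitrogen and the substituted end of the alkyne. In the same step C1-N5 drops to a single bond, and C3-C4 drops from a triple to a double bond. The product, `C[C@H:1]1[N:5]=[N:6][C:4](Cc2ccccn2)=[CH:3]1`, holds a new ring of five atoms, C1, N5, N6, C4 and C3, and no formal charges. C1 is now a stereocentre bonded to four different partners, and C3 and C4 are the two alkene carbons of the ring.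

The numbers of 31 reactions of our own computing, each, as drawn, a 1,3-dipolar cycloaddition of a diazo compound to an alkyne, stand together on a card (a summary in numbers, counted over reactions of one class) of this reaction's class; all of them pair a diazo compound with a terminal alkyne; the card takes, of each reaction, the path that bonds the substituted carbon of the alkyne to the nitrogen end of the dipole. The level is ωB97M-V/def2-TZVP//B3LYP-D3(BJ)/def2-SVP in the gas phase, the energies are electronic, and a barrier counts from the separated molecules. From 10.4 kcal/mol to 18.7 kcal/mol run the middle eight tenths of the card's barriers; the median of all is 15.5 kcal/mol. As an estimate for a member left out, the median of the others has a mean absolute error of 2.5 kcal/mol; for 55% of the members it lies within two kcal/mol. Estimated from the other members alone, this reaction's barrier is 15.6 kcal/mol. 14.5 kcal/mol is the barrier from this reaction's own calculation. Held against the range that eight in ten of the card's barriers fill, this barrier lies inside it. The estimate is 1.1 kcal/mol too high; this miss is smaller than the card's mean error, 2.5 kcal/mol. At the saddle point, eight of ten of the card's reactions show C1-C3 at 2.17 Å to 2.25 Å; estimate 2.22 Å, calculation 2.22 Å; eight of ten of the card's reactions show N6-C4 at 2.26 Å to 2.41 Å; estimate 2.34 Å, calculation 2.39 Å.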